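Notes on this step, for later. The forecaster had the structures, the bonds that change, the level and the medium, and it saw no number from the calculation. So it had atoms and connections to work from, and nothing on energies, distances or charges.

The reaction as drawn: `C[C@H]1[C@H](C)[C@@H:6]2[N:7]=[N:1][C@H:4]1[CH:2]=[N:3]2>>C[C@H]1[C@H](C)[CH:6]=[N:3][CH:2]=[CH:4]1.[N:1]#[N:7]`. As drawn, from left to right, this step is a retro-Diels-Alder loss of dinitrogen from the bridged adduct of an azine and an alkene or allene.

Read the reactant first. C4 and C6 are the two bridgeheads, and three bridges of two atoms each join them. One bridge is the nitrogen pair N1 and N7, joined by a double bond. The second is C2 and N3, also joined by a double bond, with C2 on C4 and N3 on C6. The third is a saturated pair of carbons, each carrying a methyl group. C4-N1 and N7-C6 break. N1 and N7 leave as dinitrogen, `N#N`. What stays behind is a six-membered ring, `C[C@@H]1[CH:4]=[CH:2][N:3]=[CH:6][C@H]1C`. In that product C4-C2 rises to a double bond, C6-N3 rises to a double bond and N3-C2 drops to a single bond. The two methyl-bearing carbons stay as they are drawn.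

Now the forecaster's line of thought. The forecaster reasoned that the loss of dinitrogen would supply a large driving force. It expected the step to be strongly exergonic. It reasoned that this driving force should leave both breaking bonds only moderately stretched at the transition state. The forecaster thought the two bonds would differ slightly. It reasoned that double-bond character between C6 and N3 would develop a little earlier than between C2 and C4. It expected N7-C6 to be marginally the longer bond at the transition state, with both in the same range. The forecaster judged the barrier from two bonds having to break at once in an unsaturated bicyclic azo frame. The forecaster concluded that the transition state would be central.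

Now the computed structures, one breaking bond at a time. Start on the C4 side. The optimised reactant has a C4-N1 distance of 1.51 Å at the reactant end of the path, and the saddle point on the path has a C4-N1 distance of 1.86 Å at the transition state. The forecast of 2.08 Å for C4-N1 came out 0.22 Å too long.

Across the bridge, the other bond gets the same treatment. The computed structures have an N7-C6 distance of 1.51 Å at the reactant end of the path and an N7-C6 distance of 1.80 Å at the transition state. The forecast of 2.14 Å for N7-C6 came out 0.34 Å too long. The guess that N7-C6 would be marginally the longer bond at the transition state does not hold: it is slightly shorter than C4-N1.

How far have the two breaking bonds come? For that question the lengths give way to bond orders. Bond orders are Wiberg bond orders in the IAO basis and charges are IAO charges, at B3LYP-D3(BJ)/def2-SVP. The bond order of C4-N1 at the transition state, 0.56, and that of N7-C6, 0.59, are about the same. C4-N1 has made 41% of its change in bond order at the transition state, and N7-C6 has made 37% of its change in bond order. The two breaking bonds have made 39% of their change in bond order on average. At the transition state, C4-N1 and N7-C6 are about equally far along. The blind forecast that the transition state would be central does not hold: this is an early transition state.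

The ring and the leaving pair are worth writing down as well. Along C4-C2 and C6-N3, the saddle point carries a bond order of 1.26 for C4-C2 at the transition state and a bond order of 1.27 for C6-N3. For N3-C2 and N1-N7, the same structure carries a bond order of 1.57 for N3-C2 and a bond order of 2.34 for N1-N7.

Charges next, each atom with its two values side by side. At N1 the calculation pairs -0.10 e on N1 at the reactant end of the path with -0.06 e on N1 at the transition state. N7 has -0.11 e on N7 at the reactant end of the path and -0.07 e on N7 at the transition state. The bridgehead C4 has -0.09 e on C4 at the reactant end of the path and -0.11 e on C4 at the transition state. Its partner C6 has 0.04 e on C6 at the reactant end of the path and 0.05 e on C6 at the transition state.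

One more note on the shape of the path: along the path the bonds change in one stage.

Energies come at the end of these notes. Unless the sentence names something else, read every energy as free energy (harmonic, 1 atm) at ωB97M-V/def2-TZVP on geometries from B3LYP-D3(BJ)/def2-SVP in the gas phase and every barrier as measured from the reactant at its lowest located minimum. For the step as a whole the calculation has a -47.9 kcal/mol reaction energy in free energy (harmonic, 1 atm) between the separate, relaxed molecules of the two sides at ωB97M-V/def2-TZVP//B3LYP-D3(BJ)/def2-SVP in the gas phase. The climb to the transition state comes out as a 9.0 kcal/mol barrier in free energy (harmonic, 1 atm) above the reactant at its lowest located minimum at ωB97M-V/def2-TZVP//B3LYP-D3(BJ)/def2-SVP in the gas phase. The blind forecast of 28.0 kcal/mol for the barrier in free energy (harmonic, 1 atm) above the reactant at its lowest located minimum at ωB97M-V/def2-TZVP//B3LYP-D3(BJ)/def2-SVP in the gas phase came out 19.0 kcal/mol too high.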